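Start at the reactant end, with the left side of this drawing: `[CH:8]#[N+:1][CH2-:7].C[C:4]#[C:5]c1cccc([N+](=O)[O-])c1>>C[C:4]1=[C:5](c2cccc([N+](=O)[O-])c2)[CH2:7][N:1]=[CH:8]1`. Spelled out without labels, the nitrile ylide is `C#[N+][CH2-]`, the alkyne is `CC#Cc1cccc([N+](=O)[O-])c1`, and the product is `CC1=C(c2cccc([N+](=O)[O-])c2)CN=C1`. The step drawn here, read from left to right, is a 1,3-dipolar cycloaddition of a nitrile ylide to an alkyne.

In the nitrile ylide C8 carries one hydrogen and a triple bond to N1, and N1 carries the positive formal charge. N1 is joined by a single bond to C7, the methylene end, and C7 carries the negative formal charge. So C8, N1 and C7 form a chain of three atoms with a carbon at each end. Each end of the chain has N1 as its one neighbour other than hydrogen. In the alkyne C4 and C5 are joined by a triple bond. C4 bears the methyl group; C5 bears a benzene ring, and that ring has its nitro group meta to C5.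

Read across the arrow, two bonds form: C8-C4 and C7-C5. C4 and C5 stay joined, as do C8 and N1, each pair drawn with a triple bond on the left and a double bond on the right. The product is drawn with a five-membered ring that holds one nitrogen. In that ring N1 sits between C7 and C8, and C4 and C5 are neighbours, still with the methyl group and the nitrophenyl group. The hydrogens stay put: C8 keeps one and C7 keeps two. What the drawing leaves open are numbers, and those come from the calculation.

Note to self on conventions: barriers are counted from the complex of the two partners; unless something else is named they are given in electronic energy, in the gas phase, at B3LYP-D3(BJ)/def2-SVP. Also, by bond order is meant the Wiberg bond order in the IAO basis.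

Look at the pairs C8 and C4, C7 and C5. At 2% of the stretch of the path in which the bonds change the electronic energy at B3LYP-D3(BJ)/def2-SVP in the gas phase is 8.6 kcal/mol above the complex of the two partners, with C8-C4 at 2.64 Å (bond order 0.07), C7-C5 at 2.80 Å (0.04).

Where does the transition state lie? The transition state lies at 26% of the stretch of the path in which the bonds change.

How far have the bond changes come there? Judged by how far the bond changes have come at the transition state, 20% on average (under 40% early, over 60% late), the transition state is early; the per cent of the stretch says where it lies on the way, which is another measure. The path runs in one stage.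

How high is the barrier? The calculation gives a barrier of 12.6 kcal/mol in electronic energy above the complex of the two partners at B3LYP-D3(BJ)/def2-SVP in the gas phase. Beside it stands a barrier of 13.7 kcal/mol in electronic energy above the complex of the two partners at ωB97M-V/def2-TZVP//B3LYP-D3(BJ)/def2-SVP in the gas phase.

Now C8-C4 and C7-C5 once more, at the transition state. At 26% of the stretch of the path in which the bonds change the electronic energy at B3LYP-D3(BJ)/def2-SVP in the gas phase is 12.6 kcal/mol above the complex of the two partners, with C8-C4 at 2.32 Å (bond order 0.25), C7-C5 at 2.56 Å (0.17). The point at 26% of that stretch is not the path's end: its energy stands 96.6 kcal/mol above the minimum at the product end of the path. For the whole step the calculation has a reaction energy of -84.0 kcal/mol in electronic energy between the minima at the two ends of the path at B3LYP-D3(BJ)/def2-SVP in the gas phase.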